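Read from `CC(C)(CN)[CH2:7][CH:6]=O>>CC(C)(CN)[CH:7]=[C:6]=O.[H][H]`, the reacting atoms belong to an aldehyde group and to the methylene group next to it, and that methylene group is joined to a quaternary carbon bearing two methyl groups and an aminomethyl group. What changes in this step is this: a hydrogen-hydrogen bond forms, two carbon-hydrogen bonds break and a carbon-carbon single bond becomes a double bond; the class of this step holds steps that start from one molecule, taken from two public data sets and computed anew, that share one pattern of such changes with it. The class takes in which changing bonds share an atom and leaves out all else in a structure; in size the members go up to 9 non-hydrogen atoms. The reactant `CC(C)(CN)[CH2:7][CH:6]=O` is a single molecule that holds both a primary amine and an aldehyde. In it, C6 is the aldehyde carbon, doubly bonded to oxygen and bearing H6. C7 is the neighbouring carbon, and it bears H7, a second hydrogen and the quaternary carbon. Two carbon-hydrogen bonds are lost in this step, C7-H7 and C6-H6. H6 and H7 are joined by the new bond H7-H6, which gives dihydrogen, `[H][H]`. C7-C6 rises to a double bond. At the saddle point, the reacting atoms C6, C7, H7 and H6 form a ring of four atoms. The organic product `CC(C)([CH:7]=[C:6]=O)CN` is a ketene: C6 now bears double bonds to C7 and to oxygen, and C7 bears one hydrogen and the quaternary carbon. The two barriers told here count from the minimum at the reactant end of the path; in this class one molecule passes through the saddle point; all at B3LYP-D3(BJ)/def2-SVP in the gas phase, the geometries and harmonic frequencies too. At absolute zero the vibrations still hold energy, the zero-point energy; its change up to the saddle point corrects the electronic barrier. In electronic energy the barrier is 83.6 kcal/mol, with zero-point energy 77.5 kcal/mol: this step's correction comes to -6.1 kcal/mol. 87 steps of the class are counted: their median correction is -6.7 kcal/mol, and four of five run from -7.6 kcal/mol to -5.9 kcal/mol; this step's correction lies inside that range. An estimate for a further step of the class: its electronic barrier with 6.7 kcal/mol taken off, give or take 0.9 kcal/mol; at least four counted steps in five bear that out. For this step the median correction gives 76.9 kcal/mol, the computed barrier 77.5 kcal/mol: a gap of 0.6 kcal/mol, inside the margin.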